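The groups at the reacting atoms can be read off the reaction as drawn, `CC(=O)/[CH:9]=[N+:6](/C)[O-:5].c1coc([C:2]#[N:7])n1>>CC(=O)[C@@H:9]1[N:6](C)[O:5][C:2](c2ncco2)=[N:7]1`. On the left, C9 of the nitrone bears one hydrogen and an acetyl group, and the ketone carbonyl of that group stands directly next to C9. N6 bears a methyl group and carries the formal positive charge. O5 is bonded to N6 alone and carries the formal negative charge. In the nitrile, C2 bears an oxazole ring, attached through the ring carbon that stands between the ring oxygen and the ring nitrogen. N7 is the terminal atom of the cyano group and has no substituent of its own.

The step drawn here, read from left to right, is a 1,3-dipolar cycloaddition of a nitrone to a nitrile.

Two new bonds join the two molecules: C9-N7 forms, and O5-C2 forms. The carbon end of the nitrone thus goes to the nitrogen of the cyano group, and the oxygen end goes to its carbon. C9-N6, a double bond in the nitrone, drops to a single bond. N7-C2, a triple bond in the nitrile, is a double bond in the product. N6-O5 is drawn as a single bond on both sides of the arrow. No bond breaks in the drawing: every atom keeps the neighbours it had and gains the new ones.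

The product contains a ring of five atoms, C9, N6, O5, C2 and N7, which makes one oxygen, two nitrogens and two carbons. Both formal charges are gone from the drawing. N6 has three single bonds, to its methyl group, to C9 and to O5, and O5 has two, to N6 and to C2. C9 has four different substituents, namely hydrogen, the acetyl group, N6 and N7, and the product is drawn with one configuration at that centre. C2 keeps the oxazole ring and has O5 and N7 as its other neighbours. The acetyl group, the methyl group and the oxazole ring stand in the product on the atoms that bore them in the reactants. At the transition state the reacting atoms form a ring of five atoms.

Counted from the complex of the two partners, the energies are electronic, at B3LYP-D3(BJ)/def2-SVP in the gas phase; how far a bond has come is measured by the share made of its change in Wiberg bond order from end to end of the path. The barrier comes to 21.3 kcal/mol, the reaction energy to -14.1 kcal/mol. The saddle point has C9-N7 at 2.09 Å (bond order 0.37) and O5-C2 at 1.83 Å (bond order 0.47). At the saddle point the two forming bonds have come 40% of their way on the mean; its class, 57 steps computed alike, has a median of 40%, with eight of ten from 36% to 42%: this step lies inside that span. Halved at the median of their reaction energies, -16.6 kcal/mol, these steps show a median of 39% at the saddle points of the more downhill half and of 41% in the other half: in this class the bonds have come less far at the saddle points of the more downhill steps; this step is of the less downhill half. Its class beside two others computed alike, in the order of their median reaction energies; each gives that median and the median of how far the bonds have come at the saddle points: 249 steps of the kind a 1,3-dipolar cycloaddition of a diazo compound to an alkyne: -44.3 kcal/mol, 26%; this step's own class, 57 steps: -16.6 kcal/mol, 40%; 53 steps of the kind a [2+2] cycloreversion of a 4-alkylidene beta-lactone to two ketenes: +24.5 kcal/mol, 57%. Eight of ten or more of the steps of this step's class keep within 4 points of its median; allow for as much on a next step of the class; less far the more downhill that next step is.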